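Start with what sits around the reacting atoms in the drawing: `N#Cc1cccc([N:7]=[N+:3]=[N-:8])c1.NC(=O)[CH:5]=[CH2:1]>>N#Cc1cccc([N:7]2[N:3]=[N:8][C@@H:5](C(N)=O)[CH2:1]2)c1`. Here partner A is `N#Cc1cccc([N:7]=[N+:3]=[N-:8])c1`, which bears N3, N7 and N8, and partner B is `[CH2:1]=[CH:5]C(N)=O`, which bears C1 and C5. In partner A the three nitrogens form a chain. N7 stands at one end of that chain and carries the benzene ring, and the ring has a cyano group meta to N7. N3 stands in the middle, and N8 is the bare terminal atom with no substituent. In partner B, C1 is a plain methylene end with only hydrogens on it, while C5 carries one hydrogen and the amide group.

As drawn, from left to right, this step is a 1,3-dipolar cycloaddition of an azide to an alkene.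

Reading the labels across the arrow, two bonds form, N7-C1 and N8-C5. C1-C5 drops to a single bond, and N7-N3 drops to a single bond. The product carries a new ring of five atoms. The aryl group stays on N7 and the amide group stays on C5.

The forecaster reasoned that the cyano group would make the azide more electrophilic at N7, mistaking that atom for the electrophilic end, which in an azide is the terminal nitrogen, N8. It mistook N8 for the more nucleophilic end of the dipole, which is the substituted nitrogen, N7, and wrongly reasoned that the amide group would activate C5, whereas that group makes C1 the electrophilic end of the alkene. The forecaster concluded that the contact of N8 with C5 should be the more developed one at the saddle point. The forecaster expected N8-C5 to be the shorter of the two new bonds and N7-C1 to be the longer. The forecaster reasoned that the azide would have to bend and that both partners would lose some conjugation.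

What stands at the top of the climb? The calculation locates a saddle point with a single imaginary frequency of 362i cm-1. The optimised structure has 2.10 Å for N7-C1 and 2.20 Å for N8-C5 at the transition state. The forecast of 2.30 Å for N7-C1 is 0.20 Å longer than the calculated value. For the bond to C5, the forecast of 2.10 Å for N8-C5 is 0.10 Å shorter than the calculated value and counts as a hit. The finished ring has N7-C1 at 1.46 Å at the product end of the path and N8-C5 at 1.48 Å.

Bond orders are Wiberg bond orders in the IAO basis and charges are IAO charges, at B3LYP-D3(BJ)/def2-SVP. The bond order of N7-C1 at the transition state, 0.35, and that of N8-C5, 0.32, are about the same. N7-C1 has made 36% of its change in bond order at the transition state, and N8-C5 has made 33% of its change in bond order. On the balance between the two new bonds, the blind forecast that N8-C5 would be further along than N7-C1 at the transition state does not hold: N7-C1 and N8-C5 are about equally far along at the transition state. Among the bonds of the starting molecules, the saddle point has N7-N3 with a bond order of 1.39 at the transition state, C1-C5 with a bond order of 1.53 and N3-N8 with a bond order of 2.12. The saddle point is early, and along the path the bonds change in one stage.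

Which partner gives electrons on the way up? Partner B has given up 0.04 e of charge at the transition state, and partner A has taken up 0.04 e of charge at the transition state. The frontier orbitals of the two molecules can be set beside that: the gap from the HOMO of partner B to the LUMO of partner A at B3LYP-D3(BJ)/def2-SVP, 5.0 eV, is smaller than the gap from the HOMO of partner A to the LUMO of partner B at B3LYP-D3(BJ)/def2-SVP, 5.9 eV.

How high is the climb? Unless something else is named, an energy here is an electronic energy at ωB97M-V/def2-TZVP on geometries from B3LYP-D3(BJ)/def2-SVP in the gas phase, and a barrier is counted from the complex of the two partners. Keeping the structures of the saddle point and of the minima on both sides as B3LYP-D3(BJ)/def2-SVP gave them, the barrier in electronic energy above the complex of the two partners in the gas phase is 18.6 kcal/mol at B3LYP-D3(BJ)/def2-SVP, 17.9 kcal/mol at B3LYP/6-31G(d), 17.0 kcal/mol at B3LYP-D3(BJ)/6-31G(d), 18.4 kcal/mol at PBE0-D3(BJ)/def2-TZVP and 22.0 kcal/mol at ωB97M-V/def2-TZVP. The blind forecast of 19.0 kcal/mol for the barrier in electronic energy above the complex of the two partners at ωB97M-V/def2-TZVP//B3LYP-D3(BJ)/def2-SVP in the gas phase lies 3.0 kcal/mol under the calculated value.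

Where does the step end? The path closes with a reaction energy of -27.3 kcal/mol in electronic energy between the minima at the two ends of the path at ωB97M-V/def2-TZVP//B3LYP-D3(BJ)/def2-SVP in the gas phase.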